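Starting from the drawn structures, how do the ketene `O=C=C(F)F` and the alkyne `C#CCC(F)(F)F` become the ring compound `O=C1C(CC(F)(F)F)=CC1(F)F`, and how do its new bonds arise along the path?

The reaction as drawn is `O=[C:3]=[C:6](F)F.FC(F)(F)C[C:4]#[CH:2]>>O=[C:3]1[C:6](F)(F)[CH:2]=[C:4]1CC(F)(F)F`. In the ketene, C3 carries the oxygen atom and is joined to C6, and C6 carries both fluorine atoms. In the alkyne, C2 is the terminal carbon and bears the hydrogen, while C4 bears a methylene group, and that methylene group bears the trifluoromethyl group.

As drawn, from left to right, this step is a [2+2] cycloaddition of a ketene with an alkyne to a cyclobutenone.

Reading the right-hand side, two bonds form, C6-C2 and C3-C4. The drawn product holds a four-membered ring. C3 is joined to C6 and to C4, and C2 is joined to C6 and to C4. C6-C3 drops to a single bond. C4-C2 is drawn triple on the left and double on the right. The oxygen stays on C3, the fluorine atoms stay on C6, and the side chain with the trifluoromethyl group stays on C4. The drawing fixes which atoms end up joined, and it leaves the path open.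

The setting, unless another is named: electronic energy, B3LYP-D3(BJ)/def2-SVP, the gas phase, with a barrier measured from the complex of the two partners. Bond orders are Wiberg bond orders in the IAO basis and charges are IAO charges.

Where on the path does the transition state lie? The transition state comes at 18% of the stretch of the path in which the bonds change. The climb to it comes to a barrier of 10.0 kcal/mol above the complex of the two partners, in electronic energy at B3LYP-D3(BJ)/def2-SVP in the gas phase. Beside that value stands a barrier of 12.7 kcal/mol above the complex of the two partners, in electronic energy at ωB97M-V/def2-TZVP//B3LYP-D3(BJ)/def2-SVP in the gas phase.

How far have the two forming bonds come there, on the scale of bond order? The two forming bonds have made 23% of their change in bond order at the transition state, on average: by that measure (under 40% early, over 60% late) it is early; where it lies on the way, in per cent of the stretch, is another measure. Which of C3-C4 and C6-C2 has come further? At the transition state, C3-C4 is further along than C6-C2. Do these two bonds change together or one after the other along the whole path? Along the path C6-C2 lags behind C3-C4.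

The atoms to watch are C3 and C4, joined by one new bond, and C6 and C2, joined by the other. The point at 50% of the stretch of the path in which the bonds change has an electronic energy at B3LYP-D3(BJ)/def2-SVP in the gas phase of 3.7 kcal/mol above the complex of the two partners, with 2.47 Å for C6-C2 (bond order 0.37), 1.56 Å for C3-C4 (0.79). Then C6 and C2 are the pair to look at, beside C3 and C4, and the point at 98% of that stretch has an energy of -33.0 kcal/mol, with 1.63 Å for C6-C2 (bond order 0.90), 1.49 Å for C3-C4 (0.96).

At 98% of that stretch the path is not yet at its end: the energy there lies 35.8 kcal/mol above the minimum at the product end of the path. The calculation gives a -68.8 kcal/mol reaction energy between the minima at the two ends of the path, in electronic energy at B3LYP-D3(BJ)/def2-SVP in the gas phase.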